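Which groups stand next to the reacting atoms? In `C[Si](C)(C)CO[C:8]([N:5](C)[SiH3:7])=[O:3]`, N5 carries a methyl group and a silyl group, whose silicon Si7 bears three hydrogens. N5 is also joined to C8. That carbon holds the doubly bonded oxygen O3 and a second oxygen, which leads through a methylene group to a trimethylsilyl group.

What changes between the two sides? The drawn step is `C[Si](C)(C)CO[C:8]([N:5](C)[SiH3:7])=[O:3]>>C[Si](C)(C)CO/[C:8](=[N:5]\C)[O:3][SiH3:7]`. Si7-O3 forms, Si7-N5 breaks, N5-C8 rises to a double bond and C8-O3 drops to a single bond. The step drawn here, read from left to right, is a 1,3-shift of a silyl group from nitrogen to oxygen.

What might one expect from these structures? The forecaster pictured a tight cyclic arrangement with Si7 bound to both N5 and O3. It reasoned that silicon should tolerate five coordination. The tight ring and a partial loss of carbonyl conjugation at the saddle point should still demand a real climb.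

Which side should lie lower? The forecaster reasoned that a silicon-oxygen bond should be stronger than a silicon-nitrogen bond and should favour the product. It argued that the conjugated carbonyl of the reactant should pull the other way. It concluded that the two effects would nearly cancel and that the product would lie above the reactant.

How high is the saddle point? The level is ωB97M-V/def2-TZVP//B3LYP-D3(BJ)/def2-SVP in the gas phase and the energies are given in electronic energy, unless something else is named; a barrier is counted from the reactant at its lowest located minimum. The calculation finds a barrier of 17.5 kcal/mol in electronic energy above the reactant at its lowest located minimum at ωB97M-V/def2-TZVP//B3LYP-D3(BJ)/def2-SVP in the gas phase. The blind forecast of 25.0 kcal/mol for the barrier in electronic energy above the reactant at its lowest located minimum at ωB97M-V/def2-TZVP//B3LYP-D3(BJ)/def2-SVP in the gas phase was 7.5 kcal/mol too high.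

What does each kind of energy make of this climb? The first correction brings a barrier of 16.9 kcal/mol in electronic energy with zero-point energy above the reactant at its lowest located minimum at ωB97M-V/def2-TZVP//B3LYP-D3(BJ)/def2-SVP in the gas phase. Going from electronic energy to electronic energy with zero-point energy at B3LYP-D3(BJ)/def2-SVP in the gas phase moves the barrier, counted from the reactant at its lowest located minimum, by 0.6 kcal/mol, which counts as about the same.

The enthalpy of activation is the heat content of the saddle point minus that of the reactant, with vibrational energy included in both. For this step the computed value is a barrier of 16.7 kcal/mol in enthalpy above the reactant at its lowest located minimum at ωB97M-V/def2-TZVP//B3LYP-D3(BJ)/def2-SVP in the gas phase. Going from electronic energy to enthalpy at B3LYP-D3(BJ)/def2-SVP in the gas phase moves the barrier, counted from the reactant at its lowest located minimum, by 0.9 kcal/mol, which counts as about the same.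

Free energy comes next, and the harmonic treatment yields a barrier of 17.0 kcal/mol in free energy (harmonic, 1 atm) above the reactant at its lowest located minimum at ωB97M-V/def2-TZVP//B3LYP-D3(BJ)/def2-SVP in the gas phase. The low modes get their own treatment, which yields a barrier of 17.1 kcal/mol in free energy (low modes after Grimme, 1 atm) above the reactant at its lowest located minimum at ωB97M-V/def2-TZVP//B3LYP-D3(BJ)/def2-SVP in the gas phase. With the molar standard state, the step shows a barrier of 17.1 kcal/mol in free energy (low modes after Grimme, 1 M) above the reactant at its lowest located minimum at ωB97M-V/def2-TZVP//B3LYP-D3(BJ)/def2-SVP in the gas phase.

From where is the climb counted? The minimum at the reactant end of the path is a starting point of its own. Counted from there, the step has a barrier of 17.5 kcal/mol in electronic energy above the minimum at the reactant end of the path at ωB97M-V/def2-TZVP//B3LYP-D3(BJ)/def2-SVP in the gas phase.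

Where does the step lead? The calculation arrives at a reaction energy in electronic energy between the separate, relaxed molecules of the two sides at ωB97M-V/def2-TZVP//B3LYP-D3(BJ)/def2-SVP in the gas phase that comes to 12.1 kcal/mol. The blind forecast of 3.0 kcal/mol for the reaction energy in electronic energy between the separate, relaxed molecules of the two sides at ωB97M-V/def2-TZVP//B3LYP-D3(BJ)/def2-SVP in the gas phase was 9.1 kcal/mol too low. The path ends with a reaction energy in electronic energy between the minima at the two ends of the path at ωB97M-V/def2-TZVP//B3LYP-D3(BJ)/def2-SVP in the gas phase that comes to 12.4 kcal/mol. The geometry level has a reaction energy in electronic energy between the minima at the two ends of the path at B3LYP-D3(BJ)/def2-SVP in the gas phase that comes to 13.7 kcal/mol.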